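`CC(=O)[N:5]1[CH2:7][CH:6]=[C:1]1C1OCCO1`

How long is N5-C7 at the moment this ring gives way? I start from the drawing: `CC(=O)[N:5]1[CH2:7][CH:6]=[C:1]1C1OCCO1>>CC(=O)/[N:5]=[C:1](\C1OCCO1)[CH:6]=[CH2:7]`. As drawn, from left to right, this step is a ring opening of N-acyl-2-azetines to N-acyl-1-azadienes.

I read the reactant atom by atom. The ring has four members: N5, C7, C6 and C1. N5 carries the acetyl group. C1 carries the dioxolane ring, with its two oxygens. C1 and C6 share the ring's double bond. C7 is a methylene end.

Now the product. N5-C7 breaks. N5-C1 rises to a double bond. C6-C7 rises to a double bond. C1-C6 drops to a single bond. I have my questions. How far has the breaking bond gone at the saddle point? Do its neighbours move with it? Where does charge go as the ring opens? What does the passage cost?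

I need my measures now: charges are IAO charges and bond orders are Wiberg bond orders in the IAO basis, at B3LYP-D3(BJ)/def2-SVP.

I take the breaking bond alone. The calculation has N5-C7 measuring 1.48 Å at the reactant end of the path and then N5-C7 measuring 2.04 Å at the transition state. That answers my opening question. The same structure carries an N5-C7 bond order of 0.57, and N5-C7 has made 46% of its change in bond order.

On to the neighbours. The saddle point shows an N5-C1 bond order of 1.37, a C6-C7 bond order of 1.34 and a C1-C6 bond order of 1.48.

Where does that place the structure on the path? The transition state is central, and the path has a single stage.

Next, the charge. The calculation has -0.17 e on N5 at the reactant end of the path and -0.25 e on N5 at the transition state. At the other end of the breaking bond, I read -0.13 e on C7 at the reactant end of the path and -0.11 e on C7 at the transition state.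

Only the energy remains. The level is ωB97M-V/def2-TZVP//B3LYP-D3(BJ)/def2-SVP in the gas phase, the energies are given in electronic energy with zero-point energy and a barrier is counted from the reactant at its lowest located minimum, unless something else is named. The step has to pass a 36.9 kcal/mol barrier in electronic energy with zero-point energy above the reactant at its lowest located minimum at ωB97M-V/def2-TZVP//B3LYP-D3(BJ)/def2-SVP in the gas phase.

Where does it end? The step closes with a reaction energy that comes to -13.2 kcal/mol in electronic energy with zero-point energy between the reactant and the product, each at its lowest located minimum at ωB97M-V/def2-TZVP//B3LYP-D3(BJ)/def2-SVP in the gas phase.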